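Take the bonds that have to go in this step, `CC(=O)c1ccc([C@H:2]2[CH:5]=[CH:4][CH2:3][S@@:6](=O)[O:7]2)cc1>>CC(=O)c1ccc(/[CH:2]=[CH:5]/[CH:4]=[CH2:3])cc1.O=[S:6]=[O:7]`: C3-S6 breaks and C2-O7 breaks, and no bond forms between atoms that were unbonded in the reactant. So what are you cutting? Walk round the ring as drawn. C2 bears a hydrogen and an aryl ring with an acetyl group at its para position. From C2 you pass to C5, then across the double bond to C4, then to the methylene carbon C3, then to the sulfur S6, then to O7, and from O7 back to C2. That makes a six-membered ring with one sulfur and one oxygen in it. S6 also bears a second oxygen, unlabelled and drawn double-bonded, and it stays on sulfur throughout. C2 and S6 are both stereocentres in the reactant, and neither is one in the products.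

Now cut C3-S6 and C2-O7 on your drawing. What do you have? Two fragments: a chain of four carbons, C2, C5, C4 and C3, and a three-atom unit made of O7, S6 and the unlabelled oxygen. Where do the bonding pairs end up? The drawn products tell you. C3-C4 rises to a double bond. C5-C2 rises to a double bond. C4-C5, the one carbon-carbon double bond of the ring, drops to a single bond. O7 stays on S6, and O7-S6 rises to a double bond. The chain is now the diene `[CH2:3]=[CH:4]/[CH:5]=[CH:2]/c1ccc(C(C)=O)cc1`, drawn trans at C5-C2, and the small fragment is sulfur dioxide, `O=S=O`. The aryl ring and the acetyl group carry no changing bond; they simply stay attached to C2.

In the calculation this step has an endo transition state, and its reacting atoms form a ring of six atoms. How high does that saddle point stand?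

No structure was relaxed in a solvent: each number there rests on single points at the gas-phase geometries and is set against the gas phase; energies are electronic, at B3LYP-D3(BJ)/def2-SVP, the barrier counted from the minimum at the reactant end of the path; 0.5 kcal/mol or less counts as about the same. For this step the calculation gives a barrier of 16.6 kcal/mol in the gas phase. In the conductor-like model acetonitrile lowers the barrier by 1.0 kcal/mol and toluene lowers it by 0.5 kcal/mol: the second counts as about the same as in the gas phase. In SMD acetonitrile lowers the barrier by 0.8 kcal/mol and toluene lowers it by 0.4 kcal/mol: the second counts as about the same as in the gas phase. The conductor-like model and SMD lie within 0.5 kcal/mol of each other in the barrier, for each solvent. By charge is meant the IAO charge. The labelled atoms are the four chain carbons C2, C3, C4 and C5 together with S6 and O7 of the ring as drawn: at them C3-S6 and C2-O7 break, C3-C4, C5-C2 and O7-S6 rise to double bonds, and C4-C5 drops to a single bond. At the transition state the labelled atoms bear about as much charge, signs aside, as at the reactant end of the path. In every 100 steps computed alike whose labelled atoms bear about as much charge, signs aside, at the transition state, acetonitrile in the conductor-like model lowers the barrier in 46, raises it in 18 and leaves it about the same in 36: this step belongs to the 46 with the lower barrier; in SMD acetonitrile lowers this step's barrier.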